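How does this reaction run, bond by bond: `[H]/N=[N:6]/[CH:7](C)C.N[CH:9]=[O:8]>>[H]/N=[N:6]\[CH:9](N)[O:8][CH:7](C)C`?

Let us begin with the bonds that have to be made and broken. N6-C9 forms, C7-O8 forms, C7-N6 breaks, and C9-O8 drops to a single bond. That makes two new bonds, one bond lost, and one carbon-oxygen double bond turned into a single bond.

Now read the structures again, slowly. In `[H]/N=[N:6]/[CH:7](C)C`, N6 carries C7, and C7 bears two methyl groups. The other molecule, `N[CH:9]=[O:8]`, has C9 joined to O8 by a double bond and joined also to an amino group. In `[H]/N=[N:6]\[CH:9](N)[O:8][CH:7](C)C`, C7 with its two methyl groups stands on O8, N6 stands on C9, and C9 keeps its amino group. So C7 changes partner, from N6 to O8, and N6 takes up C9. At the transition state the reacting atoms form a ring of four atoms: N6, C7, O8 and C9.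

That leaves three questions. Where on the path does the transition state lie? Do the bonds change together or one after the other? And how high is the climb?

We need two conventions to answer them. Throughout, the level is B3LYP-D3(BJ)/def2-SVP in the gas phase and the energies are given in electronic energy, unless something else is named; a barrier is counted from the complex of the two partners. Also, the bond orders are of Wiberg's kind, in the IAO basis.

Take the position of the transition state. The transition state lies at 66% of the stretch of the path in which the bonds change, and judged by how far the bond changes have come, the transition state is late.

Now look at the ring of four atoms at that saddle point, and above all at C7, the atom that has to pass from one partner to the other. 66% into the stretch of the path in which the bonds change, the electronic energy at B3LYP-D3(BJ)/def2-SVP in the gas phase stands at 66.1 kcal/mol above the complex of the two partners; N6-C9 is 1.60 Å long (bond order 0.74), C7-O8 is 2.23 Å long (0.33), C7-N6 is 2.22 Å long (0.32). That height is a 66.1 kcal/mol barrier in electronic energy above the complex of the two partners at B3LYP-D3(BJ)/def2-SVP in the gas phase. Beside it, the calculation places a 71.8 kcal/mol barrier in electronic energy above the complex of the two partners at ωB97M-V/def2-TZVP//B3LYP-D3(BJ)/def2-SVP in the gas phase.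

How does C7-O8 stand at this point against the other two bonds? At the transition state, N6-C9 is further along than C7-O8, and C7-N6 is further along than C7-O8 at the transition state.

On to the sequence of the changes. Where does each bond reach the middle of its change? N6-C9 is half changed at 30% of the stretch of the path in which the bonds change, C7-N6 is half changed at 55% of that stretch, and C7-O8 is half changed at 74% of that stretch. So do the bonds change together or one after the other? Along the path N6-C9 changes before C7-O8, and along the path C7-N6 lags behind N6-C9.

Does the path pause at an intermediate anywhere between its two ends? The path has a single stage.

Next look beyond the saddle point, at the two new bonds and at C7-N6, the bond that breaks. 98% into the stretch of the path in which the bonds change, the electronic energy at B3LYP-D3(BJ)/def2-SVP in the gas phase stands at 41.4 kcal/mol above the complex of the two partners; N6-C9 is 1.50 Å long (bond order 0.90), C7-O8 is 1.71 Å long (0.79), C7-N6 is 2.46 Å long (0.04). At 98% of that stretch the path is not yet at its end: the energy there lies 27.5 kcal/mol above the minimum at the product end of the path. For the whole step, the calculation gives a 13.9 kcal/mol reaction energy in electronic energy between the minima at the two ends of the path at B3LYP-D3(BJ)/def2-SVP in the gas phase.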